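Question: trace the path by which a sulfide and an alkyl bromide give a sulfonium salt, and state where the transition state lies and how high the barrier is.

The sulfide is `CCOC(=O)C[S:7]C`. Its sulfur, S7, carries two carbon groups: a methyl group on one side and, on the other, a methylene group that is joined to the carbonyl carbon of an ethyl ester group. The bromide is `C=CC[CH2:8][Br:2]`. Its C8 is a methylene carbon that holds Br2, and C8 is joined to a second methylene group, which in turn carries a terminal carbon-carbon double bond.

Written as one scheme, the reaction is `CCOC(=O)C[S:7]C.C=CC[CH2:8][Br:2]>>C=CC[CH2:8][S@@+:7](C)CC(=O)OCC.[Br-:2]`. Two bonds change: S7-C8 forms and C8-Br2 breaks. On the right of the scheme, S7 has three different carbon groups and a formal positive charge, and Br2 stands alone as bromide with a formal negative charge. The double bond and the ester group are drawn unchanged on both sides. The left side holds two neutral partners, and the right side holds a cation and an anion.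

The step drawn here, read from left to right, is a bimolecular alkylation of a sulfide by an alkyl halide to a sulfonium salt.

The path is read through energies, lengths and bond orders. Here, by bond order is meant the Wiberg bond order in the IAO basis, by charge the IAO charge. As for the numbers, the level is B3LYP-D3(BJ)/ma-def2-SVP (with p functions on hydrogen) in a conductor-like polarizable continuum model of acetonitrile and the energies are given in electronic energy, unless something else is named; a barrier is counted from the complex of the two partners; the geometries were optimised in that medium too.

The atoms to watch are S7, C8 and Br2, at the bonds S7-C8 and C8-Br2. At 2% of the stretch of the path in which the bonds change the electronic energy at B3LYP-D3(BJ)/ma-def2-SVP (with p functions on hydrogen) in a conductor-like polarizable continuum model of acetonitrile is 8.1 kcal/mol above the complex of the two partners, with S7-C8 at 2.97 Å (bond order 0.04), C8-Br2 at 2.13 Å (0.88).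

Where does the transition state lie? The transition state lies at 48% of the stretch of the path in which the bonds change.

How far have S7-C8 and C8-Br2 changed at that point, taken as a pair? The two forming and breaking bonds have made 47% of their change in bond order at the transition state, on average: by that measure (under 40% early, over 60% late) it is central; where it lies on the way, in per cent of the stretch, is another measure.

How high is the barrier for the step that joins S7 to C8? The calculation arrives at a barrier in electronic energy above the complex of the two partners at B3LYP-D3(BJ)/ma-def2-SVP (with p functions on hydrogen) in a conductor-like polarizable continuum model of acetonitrile that comes to 17.4 kcal/mol. Beside it stands a barrier in electronic energy above the complex of the two partners at ωB97M-V/def2-TZVP//B3LYP-D3(BJ)/ma-def2-SVP (with p functions on hydrogen) in a conductor-like polarizable continuum model of acetonitrile that comes to 23.1 kcal/mol.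

The path runs in one stage.

Past the transition state, the bonds to read again are S7-C8 and C8-Br2. At 96% of the stretch of the path in which the bonds change the electronic energy at B3LYP-D3(BJ)/ma-def2-SVP (with p functions on hydrogen) in a conductor-like polarizable continuum model of acetonitrile is 4.4 kcal/mol above the complex of the two partners, with S7-C8 at 1.99 Å (bond order 0.86), C8-Br2 at 3.02 Å (0.05).

The point at 96% of that stretch is not the path's end: its energy stands 11.3 kcal/mol above the minimum at the product end of the path. The step comes out with a -6.9 kcal/mol reaction energy in electronic energy between the minima at the two ends of the path at B3LYP-D3(BJ)/ma-def2-SVP (with p functions on hydrogen) in a conductor-like polarizable continuum model of acetonitrile.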